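Start with what the drawing shows. In `N#CC[N:2]=[N+:9]=[N-:6]` the three nitrogens N2, N9 and N6 stand in a row, and N2 carries a methylene group that bears a cyano group. In `CO[C:8]#[CH:3]` the triple bond joins C8, which holds a methoxy group, to C3, which holds only a hydrogen. The product `CO[c:8]1[n:6][n:9][n:2](CC#N)[cH:3]1` is a five-membered ring. To get there, N2-C3 forms and N6-C8 forms. The end of the azide that carries the cyanomethyl group is thus joined to the unsubstituted carbon of the alkyne, and the free nitrogen end to the carbon next to oxygen.

What has to be known before any energy can be quoted? The convention, and here it is: unless something else is named, an energy here is an electronic energy at B3LYP-D3(BJ)/def2-SVP in the gas phase, and a barrier is counted from the separated molecules. The saddle point and the minima on both sides were optimised at B3LYP-D3(BJ)/def2-SVP; each of the other levels is a single point on those structures.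

A barrier is always a barrier at some level. How far does the number for this saddle point depend on which level is asked? And which way does each change go?

Take the shifts one level at a time, beginning with the level that keeps the basis set of the geometry. In the calculation, going from B3LYP-D3(BJ)/def2-SVP to ωB97X-D/def2-SVP//B3LYP-D3(BJ)/def2-SVP, in electronic energy in the gas phase, raises the barrier, counted from the separated molecules, by 4.6 kcal/mol. What does the same name with the other basis set do? Here going from B3LYP-D3(BJ)/def2-SVP to ωB97X-D/def2-TZVP//B3LYP-D3(BJ)/def2-SVP, in electronic energy in the gas phase, raises the barrier, counted from the separated molecules, by 8.6 kcal/mol. Next in line, going from B3LYP-D3(BJ)/def2-SVP to ωB97M-V/def2-TZVP//B3LYP-D3(BJ)/def2-SVP, in electronic energy in the gas phase, raises the barrier, counted from the separated molecules, by 6.7 kcal/mol. For the fourth of them, going from B3LYP-D3(BJ)/def2-SVP to M06-2X/def2-TZVP//B3LYP-D3(BJ)/def2-SVP, in electronic energy in the gas phase, raises the barrier, counted from the separated molecules, by 9.3 kcal/mol.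

Shifts are differences, and a sceptic wants the heights themselves. What stands at the geometry's own level? The optimised structures yield a barrier in electronic energy above the separated molecules at B3LYP-D3(BJ)/def2-SVP in the gas phase that comes to 14.6 kcal/mol. The single point that comes next has a barrier in electronic energy above the separated molecules at ωB97X-D/def2-SVP//B3LYP-D3(BJ)/def2-SVP in the gas phase that comes to 19.1 kcal/mol. Then comes a barrier in electronic energy above the separated molecules at ωB97X-D/def2-TZVP//B3LYP-D3(BJ)/def2-SVP in the gas phase that comes to 23.2 kcal/mol. After it stands a barrier in electronic energy above the separated molecules at ωB97M-V/def2-TZVP//B3LYP-D3(BJ)/def2-SVP in the gas phase that comes to 21.3 kcal/mol. The remaining single point yields a barrier in electronic energy above the separated molecules at M06-2X/def2-TZVP//B3LYP-D3(BJ)/def2-SVP in the gas phase that comes to 23.9 kcal/mol.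

How much energy separates the two sides of the step? At the level of the geometry the computed answer is a reaction energy in electronic energy between the separate, relaxed molecules of the two sides at B3LYP-D3(BJ)/def2-SVP in the gas phase that comes to -82.1 kcal/mol. The same question put to the next level brings a reaction energy in electronic energy between the separate, relaxed molecules of the two sides at ωB97X-D/def2-SVP//B3LYP-D3(BJ)/def2-SVP in the gas phase that comes to -88.7 kcal/mol. Then there is a reaction energy in electronic energy between the separate, relaxed molecules of the two sides at ωB97X-D/def2-TZVP//B3LYP-D3(BJ)/def2-SVP in the gas phase that comes to -80.6 kcal/mol. The following single points have a reaction energy in electronic energy between the separate, relaxed molecules of the two sides at ωB97M-V/def2-TZVP//B3LYP-D3(BJ)/def2-SVP in the gas phase that comes to -81.8 kcal/mol. The series closes with a reaction energy in electronic energy between the separate, relaxed molecules of the two sides at M06-2X/def2-TZVP//B3LYP-D3(BJ)/def2-SVP in the gas phase that comes to -78.2 kcal/mol.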